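`COC(=O)[C:5]1=[C:1](c2ccccc2F)[N:3](C)[C:6](=[O:9])[C:8]1=[O:10]`

One group differs. C1 carries a 2-fluorophenyl group in one reactant and a 1,3-dioxolan-2-yl group in the other, and everything else is identical. I write the 2-fluorophenyl reaction out: `COC(=O)[C:5]1=[C:1](c2ccccc2F)[N:3](C)[C:6](=[O:9])[C:8]1=[O:10]>>COC(=O)[C:5](/[C:1](c1ccccc1F)=[N:3]/C)=[C:8]=[O:10].[C-:6]#[O+:9]`. The other member starts from `COC(=O)C1=C(C2OCCO2)N(C)C(=O)C1=O` and runs as `COC(=O)[C:5]1=[C:1](C2OCCO2)[N:3](C)[C:6](=[O:9])[C:8]1=O>>COC(=O)[C:5](/[C:1](C1OCCO1)=[N:3]/C)=[C:8]=O.[C-:6]#[O+:9]`.

Now I read the ring. C1 is bonded to N3 and C5. N3-C6 breaks. C6-C8 breaks. C6 leaves with O9 as carbon monoxide, and the ring is open. N3-C1 rises to a double bond. C5-C1 drops to a single bond. C8-C5 rises to a double bond. C6-O9 rises to a triple bond. I settle the position of the group: C1 keeps both its ring neighbours, and it is bonded directly to N3, the atom that gives up C6.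

Three things are open. How high is each barrier? What does each transition state look like? Where does each step end? I start with the barrier, and that needs an energy. What follows is electronic energy at ωB97M-V/def2-TZVP on geometries from B3LYP-D3(BJ)/def2-SVP in the gas phase wherever nothing else is named, with each barrier counted from the reactant at its lowest located minimum. Between the two groups on C1, from the 2-fluorophenyl member to the 1,3-dioxolan-2-yl member the barrier in electronic energy above the reactant at its lowest located minimum at ωB97M-V/def2-TZVP//B3LYP-D3(BJ)/def2-SVP in the gas phase goes up by 2.9 kcal/mol, from 42.7 kcal/mol to 45.6 kcal/mol.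

Next, the transition states. I take N3-C6 as my starting point, the bond whose nitrogen is attached to C1. Then comes C6-C8, one bond on from there. I also want the charges on the three atoms these bonds touch. Bond orders are Wiberg bond orders in the IAO basis and charges are IAO charges, at B3LYP-D3(BJ)/def2-SVP. How far have the two breaking bonds come in each member, and how evenly? The two members are about the same in the mean share of their change in bond order that the two breaking bonds have made, the charge on N3, the charge on C6, the charge on C8 and the synchronicity, all at the transition state.

Where on the path does each saddle point stand? The transition state is late in both members.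

Now the end of the step, with carbon monoxide gone and the open chain relaxed on its own. The reaction energy in electronic energy between the separate, relaxed molecules of the two sides at ωB97M-V/def2-TZVP//B3LYP-D3(BJ)/def2-SVP in the gas phase for the 2-fluorophenyl member, 28.4 kcal/mol, is lower than that for the 1,3-dioxolan-2-yl member, 30.6 kcal/mol.

One check remains: I look at the same two barriers with the method that produced the geometries. The barrier in electronic energy above the reactant at its lowest located minimum at B3LYP-D3(BJ)/def2-SVP in the gas phase for the 2-fluorophenyl member, 45.4 kcal/mol, is lower than that for the 1,3-dioxolan-2-yl member, 48.0 kcal/mol.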